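The forecaster's opening thought went to the ends of the two molecules in this step: `CC(=O)Oc1ccc([C:4]#[N+:9][S-:5])cc1.N#C[C:7]#[C:3]C#N>>CC(=O)Oc1ccc(-[c:4]2[n:9][s:5][c:3](C#N)[c:7]2C#N)cc1`. As drawn, from left to right, this step is a 1,3-dipolar cycloaddition of a nitrile sulfide to an alkyne. Partner A is `CC(=O)Oc1ccc([C:4]#[N+:9][S-:5])cc1`, which bears C4, S5 and N9, and partner B is `N#C[C:7]#[C:3]C#N`, which bears C3 and C7. In partner A, C4 and S5 stand at the two ends of the chain through N9. In partner B, C3 and C7 are the two carbons of the triple bond, and each carries a cyano group. Two bonds form, C4-C7 and S5-C3. The drawn product is a five-membered ring with sulfur and nitrogen side by side, and the aryl ring with its ester group stays attached to that ring.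

The forecaster reasoned that only pi bonding is lost, so the step should run strongly downhill. From that the forecaster expected an early transition state with both new bonds still long. Sulfur-carbon bonds should be longer than carbon-carbon bonds at every stage, so the forecaster expected S5-C3 to be the longer contact. For the height of the climb, the forecaster pictured the filled orbital of the dipole feeding the empty orbital of the alkyne. The two cyano groups should pull that empty orbital down, and the forecaster judged this a very favourable match. With a new ring forming as well, the climb in the gas phase should be an easy one.

Now the calculation. Along the path the bonds change in one stage, and the saddle point between the two ends has a single imaginary frequency of 305i cm-1. On the carbon side of the new ring, the optimised structure has C4-C7 measuring 2.44 Å at the transition state. The forecast of 2.30 Å for C4-C7 is 0.14 Å shorter than the calculated value and counts as a hit. The sulfur side shows S5-C3 measuring 2.48 Å, and the forecast of 2.55 Å for S5-C3 is 0.07 Å longer than the calculated value and counts as a hit. For scale, the finished ring has C4-C7 measuring 1.45 Å at the product end of the path and S5-C3 measuring 1.73 Å.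

Distances alone leave open how much bonding has happened at that point. Bond orders are Wiberg bond orders in the IAO basis and charges are IAO charges, at B3LYP-D3(BJ)/def2-SVP. The two new contacts carry a C4-C7 bond order of 0.18 at the transition state and an S5-C3 bond order of 0.31. The old multiple bonds of the two partners stand at a C4-N9 bond order of 2.20 and a C7-C3 bond order of 2.24. C4-C7 stands at 15% of its change in bond order, and S5-C3 stands at 25% of its change in bond order. The two forming bonds have made 20% of their change in bond order on average. The blind forecast that the transition state would be early holds: this is an early transition state.

Next come the orbitals of the separate partners. Partner A offers the HOMO of partner A at -5.7 eV at B3LYP-D3(BJ)/def2-SVP, and partner B offers the LUMO of partner B at -3.3 eV at B3LYP-D3(BJ)/def2-SVP. The gap from the HOMO of partner A to the LUMO of partner B at B3LYP-D3(BJ)/def2-SVP, 2.3 eV, is smaller than the gap from the HOMO of partner B to the LUMO of partner A at B3LYP-D3(BJ)/def2-SVP, 7.1 eV. The charges on the way to the saddle point are the next thing to read. Partner A has given up 0.30 e of charge at the transition state, and partner B has taken up 0.30 e of charge at the transition state. On the sulfur atom the comparison is a charge of -0.07 e on S5 at the reactant end of the path against a charge of 0.14 e on S5 at the transition state.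

That leaves the energies. What follows is enthalpy at M06-2X/def2-TZVP on geometries from B3LYP-D3(BJ)/def2-SVP in the gas phase wherever nothing else is named, with each barrier counted from the separated molecules. Bending the two molecules into shape comes at a cost to each. The electronic distortion energy of partner B at B3LYP-D3(BJ)/def2-SVP in the gas phase, 13.0 kcal/mol, is larger than that of partner A, 10.7 kcal/mol. Set against that cost stands an electronic interaction energy of -22.6 kcal/mol between the two distorted partners at the transition state at B3LYP-D3(BJ)/def2-SVP in the gas phase. Over the whole step, from the two molecules to the finished ring, the calculation arrives at a reaction energy of -78.4 kcal/mol in enthalpy between the separate, relaxed molecules of the two sides at M06-2X/def2-TZVP//B3LYP-D3(BJ)/def2-SVP in the gas phase. The climb to the saddle point comes out as a barrier in enthalpy above the separated molecules at M06-2X/def2-TZVP//B3LYP-D3(BJ)/def2-SVP in the gas phase that comes to 4.9 kcal/mol. The blind forecast of 8.5 kcal/mol for the barrier in enthalpy above the separated molecules at M06-2X/def2-TZVP//B3LYP-D3(BJ)/def2-SVP in the gas phase lies 3.6 kcal/mol over the calculated value.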